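`[CH:8]#[N+:7][NH-:6].COC(OC)[CH:4]=[CH2:2]`

The ring in which the bonds change has five members: C8, N7 and N6 from the three-atom partner `[CH:8]#[N+:7][NH-:6]`, and C2 and C4 from the alkene `COC(OC)[CH:4]=[CH2:2]`. As drawn, the first partner carries a formal positive charge on N7 and a formal negative charge on N6, with a triple bond from C8 to N7. The alkene has a terminal methylene carbon, C2, and an inner carbon, C4, which bears the carbon with the two methoxy groups. In the product `COC(OC)[C@H:4]1[NH:6][N:7]=[CH:8][CH2:2]1` the two ends of the three-atom unit are tied to the two alkene carbons. C8-C2 forms, and N6-C4 forms. Within the partners, C8-N7 drops to a double bond and C2-C4 drops to a single bond. The acetal group takes no part in the bond changes and is carried unchanged into the five-membered heterocycle.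

Three questions are open once the structures are laid out. How many stages does the path have? Where on it does the transition state lie? And how far has each of the two new bonds come when the system passes that point?

Two conventions are needed to follow the path. On the bonding side, charges are IAO charges and bond orders are Wiberg bond orders in the IAO basis. On the energy side, energies are given in electronic energy at B3LYP-D3(BJ)/def2-SVP in the gas phase, unless something else is named, and a barrier is counted from the complex of the two partners.

As for the form of the path, the path runs in one stage. The place to begin looking is the pair of contacts between the partners, from the methine carbon to the methylene carbon and from the terminal nitrogen to the substituted carbon: at 24% of the stretch of the path in which the bonds change the electronic energy at B3LYP-D3(BJ)/def2-SVP in the gas phase is 10.1 kcal/mol above the complex of the two partners, with C8-C2 at 2.49 Å (bond order 0.16), N6-C4 at 2.46 Å (0.14).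

The next matter is the location of the energy maximum. In the computed profile the transition state comes at 35% of the stretch of the path in which the bonds change, and judged by how far the bond changes have come, the transition state is early. The two contacts can be set against each other at that geometry, where at the transition state, C8-C2 and N6-C4 are about equally far along.

Beyond the maximum the same two distances and their bond orders remain the quantities to watch, now with the energy read on the product side of the summit: at 48% of the stretch of the path in which the bonds change the electronic energy at B3LYP-D3(BJ)/def2-SVP in the gas phase is 8.4 kcal/mol above the complex of the two partners, with C8-C2 at 2.18 Å (bond order 0.46), N6-C4 at 2.23 Å (0.39). How each contact proceeds through its midpoint is given separately for the two. For the carbon-carbon contact, C8-C2 is half changed at 51% of the stretch of the path in which the bonds change. For the nitrogen-carbon contact, N6-C4 is half changed at 56% of that stretch.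

What remains is the height of the summit itself. The optimised saddle point corresponds to a barrier in electronic energy above the complex of the two partners at B3LYP-D3(BJ)/def2-SVP in the gas phase that comes to 11.0 kcal/mol. A single-point evaluation on the same geometries yields a barrier in electronic energy above the complex of the two partners at ωB97M-V/def2-TZVP//B3LYP-D3(BJ)/def2-SVP in the gas phase that comes to 11.8 kcal/mol.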